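`CO[C:3](=O)[C@@:2]1(C)[CH:6]=[CH:9][CH:5]=[C:4]1[N+](=O)[O-]`

Let us begin at the board with the five-membered carbon ring of the starting structure. The ring carbon C2 carries a methyl group and also the ester group, attached through its carbonyl carbon C3. One ring neighbour of C2 is C4, which bears the nitro group; the other is C6, which bears a hydrogen. Here is the step as drawn: `CO[C:3](=O)[C@@:2]1(C)[CH:6]=[CH:9][CH:5]=[C:4]1[N+](=O)[O-]>>CO[C:3](=O)[C@@H:6]1[C:2](C)=[C:4]([N+](=O)[O-])[CH:5]=[CH:9]1`.

Reading the two sides, we see that C3-C6 forms and C3-C2 breaks. C2 keeps its methyl group, and C6 keeps its hydrogen and now carries the ester group as well. In the ring, C2-C4 rises to a double bond and C9-C5 rises to a double bond, while C6-C9 drops to a single bond and C5-C4 drops to a single bond. The step drawn here, read from left to right, is a [1,5]-sigmatropic shift of an acyl group around a cyclopentadiene ring.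

How high is the saddle point between these two structures, and how does that figure move as we pass from one kind of energy to the next? First, our convention: energies are given in electronic energy at ωB97M-V/def2-TZVP//B3LYP-D3(BJ)/def2-SVP in the gas phase and a barrier is counted from the reactant at its lowest located minimum, unless something else is named.

The bare electronic energy gives a barrier of 30.5 kcal/mol at ωB97M-V/def2-TZVP//B3LYP-D3(BJ)/def2-SVP in the gas phase, in electronic energy, above the reactant at its lowest located minimum. With zero-point energy in the count, we have a barrier of 29.1 kcal/mol at ωB97M-V/def2-TZVP//B3LYP-D3(BJ)/def2-SVP in the gas phase, in electronic energy with zero-point energy, above the reactant at its lowest located minimum. Passing to enthalpy, we write a barrier of 29.1 kcal/mol at ωB97M-V/def2-TZVP//B3LYP-D3(BJ)/def2-SVP in the gas phase, in enthalpy, above the reactant at its lowest located minimum. For free energy, the calculation arrives at a barrier of 29.3 kcal/mol at ωB97M-V/def2-TZVP//B3LYP-D3(BJ)/def2-SVP in the gas phase, in free energy (harmonic, 1 atm), above the reactant at its lowest located minimum. Treating the low modes after Grimme, we have a barrier of 29.1 kcal/mol at ωB97M-V/def2-TZVP//B3LYP-D3(BJ)/def2-SVP in the gas phase, in free energy (low modes after Grimme, 1 atm), above the reactant at its lowest located minimum.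

One choice remains on our board. The standard state of a free energy is the reference condition at which each species is taken to be present, and for a dissolved species it is a fixed concentration. We now change that reference and write a barrier of 29.3 kcal/mol at ωB97M-V/def2-TZVP//B3LYP-D3(BJ)/def2-SVP in the gas phase, in free energy (harmonic, 1 M), above the reactant at its lowest located minimum. Beside it we place a barrier of 29.1 kcal/mol at ωB97M-V/def2-TZVP//B3LYP-D3(BJ)/def2-SVP in the gas phase, in free energy (low modes after Grimme, 1 M), above the reactant at its lowest located minimum.

Where does the step lead? We record a -1.4 kcal/mol reaction energy at ωB97M-V/def2-TZVP//B3LYP-D3(BJ)/def2-SVP in the gas phase, in electronic energy, between the minima at the two ends of the path. We also record a -1.7 kcal/mol reaction energy at B3LYP-D3(BJ)/def2-SVP in the gas phase, in electronic energy, between the minima at the two ends of the path.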